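`C/[CH:4]=[CH:8]/[CH:6]=[CH2:7].N#C/[CH:2]=[CH:3]/C#N`

Start with the two dienes as drawn. Each is a butadiene with one group on its end carbon C4: a fluorine in one member, a methyl group in the other. The other end of the diene, C7, is a plain methylene. The partner in both cases is the same alkene, `N#C/[CH:2]=[CH:3]/C#N`, with one cyano group on each of C2 and C3. Two bonds must form, C4-C3 and C7-C2. The varied group sits directly on an atom that gains a bond.

From these structures the forecaster reasoned that the barrier would depend mainly on how well the diene could donate into the dienophile. It expected methyl to be a clean donor that would lift the diene's frontier orbital. The forecaster argued that fluorine would pull two ways, with weak donation from its lone pairs and a strong inductive pull on that orbital. The forecaster concluded that the methyl diene would have the lower barrier and guessed a size for the gap.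

Energies are given in electronic energy at ωB97M-V/def2-TZVP//B3LYP-D3(BJ)/def2-SVP in the gas phase, unless something else is named, and a barrier is counted from the separated molecules. On the direction of the effect, the blind forecast that the methyl member would have the lower barrier holds: the barrier in electronic energy above the separated molecules at ωB97M-V/def2-TZVP//B3LYP-D3(BJ)/def2-SVP in the gas phase for the methyl member, 14.6 kcal/mol, is lower than that for the fluoro member, 16.4 kcal/mol. The blind forecast of 2.0 kcal/mol for the gap by which the methyl member would lie below the other, both barriers taken in electronic energy above the separated molecules at ωB97M-V/def2-TZVP//B3LYP-D3(BJ)/def2-SVP in the gas phase, came out 0.2 kcal/mol too large, which counts as a hit. Between the members, the barrier in electronic energy above the separated molecules at ωB97M-V/def2-TZVP//B3LYP-D3(BJ)/def2-SVP in the gas phase of the fluoro member lies 1.8 kcal/mol above that of the methyl member.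

What do the two transition states look like? Charges are IAO charges and bond orders are Wiberg bond orders in the IAO basis, at B3LYP-D3(BJ)/def2-SVP. The group stands on C4. The bond to ask about now is C4-C3, with C7-C2 at the other end of the diene beside it. C4-C3 at the transition state of the fluoro member, 2.33 Å, is longer than C7-C2, 2.17 Å. C4-C3 at the transition state of the methyl member, 2.36 Å, is longer than C7-C2, 2.16 Å. The two members are about the same in the C7-C2 distance, the C4-C3 distance, the charge on C7, the charge on C2 and the charge on C3, all at the transition state. The transition state is early in both members.

The atom that carries the group is C4, and here the members part: the charge on C4 at the transition state of the fluoro member, 0.20 e, is more positive than that at the transition state of the methyl member, -0.06 e.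

Each step ends in a six-membered ring, with the group on C4 and a cyano group on the neighbouring C3. In both products C6-C8 rises to a double bond, while C4-C8, C6-C7 and C2-C3 drop to single bonds. Now the energy of that whole step. The reaction energy in electronic energy between the separate, relaxed molecules of the two sides at ωB97M-V/def2-TZVP//B3LYP-D3(BJ)/def2-SVP in the gas phase for the methyl member, -47.2 kcal/mol, and that for the fluoro member, -46.8 kcal/mol, are about the same.

Now the barriers once more, with the method that produced the geometries. The barrier in electronic energy above the separated molecules at B3LYP-D3(BJ)/def2-SVP in the gas phase for the fluoro member, 10.8 kcal/mol, is higher than that for the methyl member, 9.2 kcal/mol.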